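`CO[C:3]([CH2:8][C@H:4](c1ccccc1)[CH:9]=[CH2:1])=[CH2:2]`

Let us start with the groups on the board. C3 carries a methoxy group and stands doubly bonded to the methylene end C2. C3 is also joined to C8, a methylene carbon, and C8 is joined to C4. C4 carries a phenyl group and a hydrogen, and it is also joined to C9, which is doubly bonded to the second methylene end, C1. So C1 and C2 sit at the two ends of a chain of six carbons, with the phenyl group on C4, the methoxy group on C3, and C8 between them.

Drawn out, the step is `CO[C:3]([CH2:8][C@H:4](c1ccccc1)[CH:9]=[CH2:1])=[CH2:2]>>CO[C:3](=[CH2:8])[CH2:2][CH2:1]/[CH:9]=[CH:4]\c1ccccc1`.

The step drawn here, read from left to right, is a Cope rearrangement.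

Reading across the arrow, C1-C2 forms and C4-C8 breaks. C9-C4 rises to a double bond and C8-C3 rises to a double bond. C1-C9 drops to a single bond and C3-C2 drops to a single bond. In the drawn product the phenyl group sits on the new double bond to C9, and the methoxy group sits on the new double bond to C8. The reacting atoms C1, C2, C3, C8, C4 and C9 form a ring of six atoms at the transition state, and the calculation has that ring as a boat.

As a convention, the level is B3LYP-D3(BJ)/def2-SVP in the gas phase and the energies are given in electronic energy, unless something else is named; a barrier is counted from the minimum at the reactant end of the path. For the bonds, by bond order is meant the Wiberg bond order in the IAO basis.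

The two bonds to watch along the path are C1-C2 and C4-C8. At 3% of the stretch of the path in which the bonds change the electronic energy at B3LYP-D3(BJ)/def2-SVP in the gas phase is 18.7 kcal/mol above the minimum at the reactant end of the path, with C1-C2 at 2.69 Å (bond order 0.04), C4-C8 at 1.68 Å (0.89).

How high is the top of the path? The calculation gives a barrier in electronic energy above the minimum at the reactant end of the path at B3LYP-D3(BJ)/def2-SVP in the gas phase that comes to 39.5 kcal/mol. Beside it stands a barrier in electronic energy above the minimum at the reactant end of the path at ωB97M-V/def2-TZVP//B3LYP-D3(BJ)/def2-SVP in the gas phase that comes to 47.2 kcal/mol.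

Where does the transition state lie? The transition state comes at 51% of the stretch of the path in which the bonds change.

How far have the bond changes come there? Judged by how far the bond changes have come, the transition state is central.

Do C1-C2 and C4-C8 change together or one after the other? At the transition state, C1-C2 is less advanced than C4-C8. C4-C8 reaches half of its change at 43% of the stretch of the path in which the bonds change, and C1-C2 reaches half of its change at 58% of that stretch.

Does the path pass through an intermediate, or does it run without a break? The path runs in one stage.

Now we return to C1-C2 and C4-C8. At 73% of the stretch of the path in which the bonds change the electronic energy at B3LYP-D3(BJ)/def2-SVP in the gas phase is 33.3 kcal/mol above the minimum at the reactant end of the path, with C1-C2 at 1.98 Å (bond order 0.70), C4-C8 at 2.47 Å (0.14).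

At 73% of that stretch the path is not yet at its end: the energy there lies 32.1 kcal/mol above the minimum at the product end of the path. The calculation finds a reaction energy of 1.2 kcal/mol in electronic energy between the minima at the two ends of the path at B3LYP-D3(BJ)/def2-SVP in the gas phase.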